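The two reactions to be followed are `C[O:9][CH2:6]/[C:5](C)=N\O>>C[O+:9]=[CH-:6].C/[CH:5]=N/O` and `N#[C:2][CH2:1][C:8](=O)[NH:7]O>>O=[C:8]=[CH2:1].N#[C:2][NH:7]O`. Each starts from a single open-chain molecule, each cuts a carbon-carbon bond, and each ends as two fragments.

The first reaction starts from `C[O:9][CH2:6]/[C:5](C)=N\O`, the oxime of a ketone whose one side is a methyl group and whose other side is a methoxymethyl group. The oxime carbon is C5; it is doubly bonded to a nitrogen that bears a hydroxyl group, and it holds the methyl group and the methylene carbon C6. C6 carries two hydrogens, one of them H6, and is joined through the ether oxygen O9 to another methyl group. Counted off the drawing, the molecule has nine bonds to hydrogen: three in each methyl group, two on C6 and one in the hydroxyl group. Four bonds change. C6-H6 breaks and C5-H6 forms: the hydrogen leaves the methylene carbon and arrives on its neighbour, the oxime carbon. C6-C5 breaks in the same step, and the chain parts between these two carbons. O9-C6, drawn single in the reactant, rises to a double bond in the product. H6, C5 and C6 are three of the four named atoms, and at the transition state they form a ring; O9-C6 lies outside it. What comes out is `C/[CH:5]=N/O`, an aldoxime in which C5 now holds the former H6 where the methoxymethyl group stood, and `C[O+:9]=[CH-:6]`, a fragment of three heavy atoms drawn with a positive formal charge on O9 and a negative one on C6, which keeps a single hydrogen. Each barrier is counted from the minimum at the reactant end of the path; all stand at ωB97M-V/def2-TZVP on geometries from B3LYP-D3(BJ)/def2-SVP in the gas phase. Zero-point and thermal terms come from a frequency calculation at B3LYP-D3(BJ)/def2-SVP, at 298.15 K. The first reaction's barrier in kcal/mol: electronic energy 89.0; with zero-point energy 84.0; enthalpy 84.6; free energy (harmonic, 1 atm) 83.4; free energy (low modes after Grimme, 1 M) 83.3.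

The second reaction starts from `N#[C:2][CH2:1][C:8](=O)[NH:7]O`, a hydroxamic acid with a cyano group on the carbon next to the carbonyl group. The methylene carbon C1 stands between the cyano carbon C2 and the carbonyl carbon C8; C8 is bonded to the nitrogen N7, which carries one hydrogen and a hydroxyl group. The drawing shows four bonds to hydrogen: two on C1, one on N7 and one in the hydroxyl group. All four are still there in the products, on the same atoms. Again four bonds change, and every one of them joins two heavy atoms. C1-C2 breaks and N7-C2 forms: the cyano group passes from carbon to nitrogen. N7-C8 breaks, and the amide nitrogen leaves the carbonyl carbon. C1-C8 rises to a double bond. C1, C2, N7 and C8 are the reacting atoms, and at the transition state they form a ring of four atoms. The products are `O=[C:8]=[CH2:1]`, ketene, in which C8 is doubly bonded to C1 on one side and to oxygen on the other, and `N#[C:2][NH:7]O`, a cyanamide whose nitrogen N7 keeps its hydrogen and its hydroxyl group. For the second reaction, in kcal/mol: 88.4 in electronic energy, 85.5 with zero-point energy, 85.5 as an enthalpy, 85.5 as a free energy (harmonic, 1 atm), 85.5 as a free energy (low modes after Grimme, 1 M). Moving the standard state from 1 atm to 1 M leaves both free-energy barriers as they are: in each reaction one species goes in and one saddle point comes out. Apart from the standard state, the last step moves the first reaction's barrier by -0.1 and the second's by 0.0 kcal/mol: the low modes' treatment after Grimme.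

On the drawings the two reactions share several features. Both reactants are open chains with a hydroxyl group on nitrogen, both part at a carbon-carbon bond next to a carbon that is multiply bonded to nitrogen, and in both a group migrates while the chain is cut. In both, one of the fragments holds a double bond that the reactant did not have. The drawings also set them apart. The migrating group is a hydrogen atom in the first reaction and a cyano group in the second; it travels between directly bonded carbons in the first, and between a carbon and a nitrogen held apart by the carbonyl carbon in the second. The ring at the transition state has three atoms in the first reaction and four in the second. The first reaction ends in a fragment drawn with formal charges, the second in two molecules drawn without any. The first reactant holds an ether and an oxime, the second a nitrile and a hydroxamic acid. Set against each other on the drawings, one or more of the bonds that form or break in the first reaction end at a hydrogen atom, in the second reaction none does; both start from one molecule and end as more than one. For the hydrogen shift and the cyano shift, zero-point energy shifts the first reaction's barrier by -5.0 and the second reaction's by -2.9 kcal/mol; 2.1 kcal/mol lies between the two steps, and the lower one is the first reaction's. In the oxime and in the hydroxamic acid, above 2,500 cm-1 the first reaction has nine modes in the reactant and eight at the saddle point, the second four and four; in both the first count equals the number of bonds to hydrogen atoms. Across both fragmentations, the modes above 2,500 cm-1 move the first reaction's barrier by -4.2 and the second's by -0.2 kcal/mol: the first reaction's part is the lower by 4.0 kcal/mol; all other modes together move the first's by -0.8 and the second's by -2.7 kcal/mol. Between the two fragmentations, as in 78 of 100 pairs of this kind, the reaction with a hydrogen among the atoms whose bonds form or break has the lower zero-point step. The modes above 2,500 cm-1 are the stretches of the bonds to hydrogen; in the first reaction the one such bond that breaks has no stretch of that kind at the saddle point: it has become the motion over the barrier, which carries no zero-point energy: so the first reaction's barrier with zero-point energy falls. For the oxime, among the 830 reactions from one molecule, where a hydrogen goes from carbon to carbon, the zero-point step has a median of -3.7 and its first and last tenth at -5.2 and -2.7 kcal/mol: the first reaction's, -5.0 kcal/mol, lies between these two tenths. With the hydroxamic acid and its ring of four reacting atoms, the second reaction's zero-point step, -2.9 kcal/mol, lies between the first and the last tenth of the 2,894 reactions from one molecule with no hydrogen among the atoms whose bonds form or break, whose changing bonds close a ring of four: median -1.9, first and last tenth -3.3 and -0.8 kcal/mol. Returning to the pair of fragmentations, the two barriers, within 1.0 kcal/mol of each other in electronic energy, lie 2.2 kcal/mol apart in free energy (low modes after Grimme, 1 M), the second reaction's the higher.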